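`Br[C:8]1=[CH:1]CCC1.CC(C)[C:6](=[O:5])[O:4][OH:9]>>Br[C@:8]12CCC[C@H:1]1[O:9]2.CC(C)[C:6]([OH:5])=[O:4]`

`O=[N+]([O-])[C:8]1=[CH:1]CCC1.CC(C)[C:6](=[O:5])[O:4][OH:9]>>O=[N+]([O-])[C@:8]12CCC[C@H:1]1[O:9]2.CC(C)[C:6]([OH:5])=[O:4]`

The pair shown is made of two reactions of a single class: each time, from left to right as drawn, an epoxidation of an alkene by a peracid (the Prilezhaev reaction).

The single change between the two structures is the group on C8: a bromine atom in the bromo member, and in the nitro member a nitro group bound through its nitrogen. On the left-hand side of each reaction stand a substituted cyclopentene, with its double bond between C8 and C1, and the peracid, in which C6 carries O5 as a carbonyl oxygen and the chain O4, O9, H9. On the right-hand side stand an epoxide and a carboxylic acid. The epoxide is a three-membered ring with one oxygen, fused to the five-membered carbocycle. In both members the right-hand side has three bonds that the left-hand side lacks: C8-O9 and C1-O9, which close the epoxide, and H9-O5, which makes O5 the hydroxyl oxygen of the acid. Gone are O9-H9 and O9-O4. C8-C1 drops to a single bond, C6-O5 drops to a single bond, and O4-C6 rises to a double bond. On both sides the changed group stands directly on C8, an atom whose bonds change, and next to C1. On the left-hand side C8 is a carbon of the double bond, and the group lies in the other molecule from C6, O4, O5, O9 and H9. On the right-hand side C8 is a carbon of the epoxide ring, bonded to O9.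

Neither the kind of energy nor the medium changes: each number is an electronic reaction energy in the gas phase; the same structures, those optimised at B3LYP-D3(BJ)/def2-SVP, are used at both levels; either member's reaction energy is a difference between the separate, relaxed molecules of the two sides: right-hand side less left-hand side; lower means further towards the negative; at 1.0 kcal/mol or less apart, two reaction energies are too close to call.

The reaction energies at B3LYP-D3(BJ)/def2-SVP are -50.8 kcal/mol (the bromo member) and -49.2 kcal/mol (the nitro member): the bromo member is lower in reaction energy by 1.6 kcal/mol.

At ωB97M-V/def2-TZVP the reaction energy of the bromo member is -52.7 kcal/mol and that of the nitro member -51.5 kcal/mol: a difference of 1.2 kcal/mol, and the bromo member lies lower.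

Subtracting the bromo member's reaction energy from the nitro member's gives the energy of a formal exchange: the nitro member's reaction forwards, the bromo member's backwards.

From B3LYP-D3(BJ)/def2-SVP to ωB97M-V/def2-TZVP, -1.9 kcal/mol is the shift of the bromo member's reaction energy and -2.3 kcal/mol that of the nitro member's; the difference reads +1.6 kcal/mol at B3LYP-D3(BJ)/def2-SVP and +1.2 kcal/mol at ωB97M-V/def2-TZVP and so changes by 0.4 kcal/mol.

In this class, where 756 pairs of 492 reactions are counted, the median shift of a reaction energy is 1.8 kcal/mol in size, the median change of a difference 0.2 kcal/mol; eight in ten differences change by 0.5 kcal/mol or less; 418 pairs can be ranked at B3LYP-D3(BJ)/def2-SVP, and at ωB97M-V/def2-TZVP the ranking is unchanged in 390, reversed in none and lost, as too close, in 28; the pairs counted for the class include this pair.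

If a pair is a new one of this class, estimate the difference at ωB97M-V/def2-TZVP by the one at B3LYP-D3(BJ)/def2-SVP; eight times out of ten the two lie within 0.5 kcal/mol; of the 418 ranked pairs the ranking survives in 390; for a single reaction energy the median shift is 1.8 kcal/mol: at least twice a difference's 0.2 kcal/mol; agreement between the two settings is counted; the accuracy of either level is a separate matter.

In this pair the difference changes by 0.4 kcal/mol, within the rule's 0.5 kcal/mol; the bromo member stays the lower member, at B3LYP-D3(BJ)/def2-SVP and at ωB97M-V/def2-TZVP.

How often such an estimate holds was counted on some computed cases of the class; for further cases it may hold less often.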